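In `C=C1C[C:2]1(N)[C:3]#[N:8]` the carbon C2 is a member of a three-membered carbon ring. It carries an amino group and the cyano group, whose carbon is C3 and whose nitrogen is N8. One ring neighbour of C2 is a methylene group; the other ring neighbour bears a methylene group outside the ring, joined by a double bond.

What has to change to reach `[C-]#[N+]C1(N)CC1=C`? The labelled reaction is `C=C1C[C:2]1(N)[C:3]#[N:8]>>C=C1C[C:2]1(N)[N+:8]#[C-:3]`. The cyano group turns round on C2. C2-C3 breaks and C2-N8 forms. In the product N8 carries a formal positive charge and C3 a formal negative one, while the amino group, the carbon ring and the double bond outside it are drawn as they were.

What does the saddle point look like? The reacting atoms C2, C3 and N8 form a ring of three atoms there. The saddle point and the minima on both sides were optimised at B3LYP-D3(BJ)/def2-SVP, and every other level is a single point on those structures.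

How high is the climb, and how much does the number move when the level changes? A convention comes before any answer: energies are given in electronic energy at B3LYP-D3(BJ)/def2-SVP in the gas phase, unless something else is named, and a barrier is counted from the minimum at the reactant end of the path.

For the geometry's own level the calculation finds a barrier of 56.5 kcal/mol in electronic energy above the minimum at the reactant end of the path at B3LYP-D3(BJ)/def2-SVP in the gas phase.

What do the other levels give? With the dispersion term left out, the step has a barrier of 57.0 kcal/mol in electronic energy above the minimum at the reactant end of the path at B3LYP/def2-SVP//B3LYP-D3(BJ)/def2-SVP in the gas phase. Next comes a barrier of 54.4 kcal/mol in electronic energy above the minimum at the reactant end of the path at M06-2X/def2-TZVP//B3LYP-D3(BJ)/def2-SVP in the gas phase. The remaining level yields a barrier of 53.3 kcal/mol in electronic energy above the minimum at the reactant end of the path at ωB97M-V/def2-TZVP//B3LYP-D3(BJ)/def2-SVP in the gas phase.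

Where does the product end of the path lie? The isocyanide minimum is reached with a reaction energy of 18.4 kcal/mol in electronic energy between the minima at the two ends of the path at B3LYP-D3(BJ)/def2-SVP in the gas phase. Taken in the same order, the single points give a reaction energy of 18.6 kcal/mol in electronic energy between the minima at the two ends of the path at B3LYP/def2-SVP//B3LYP-D3(BJ)/def2-SVP in the gas phase. Then there is a reaction energy of 18.8 kcal/mol in electronic energy between the minima at the two ends of the path at M06-2X/def2-TZVP//B3LYP-D3(BJ)/def2-SVP in the gas phase. The remaining value is a reaction energy of 18.9 kcal/mol in electronic energy between the minima at the two ends of the path at ωB97M-V/def2-TZVP//B3LYP-D3(BJ)/def2-SVP in the gas phase.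

What does the dispersion term do to the barrier? At B3LYP-D3(BJ)/def2-SVP, in electronic energy, the D3(BJ) dispersion term moves the barrier, counted from the minimum at the reactant end of the path, by 0.6 kcal/mol, which counts as about the same.

Which way do the two other levels shift it against the geometry's own level? In electronic energy in the gas phase, the change from B3LYP-D3(BJ)/def2-SVP to M06-2X/def2-TZVP//B3LYP-D3(BJ)/def2-SVP lowers the barrier, counted from the minimum at the reactant end of the path, by 2.0 kcal/mol. In electronic energy in the gas phase, the change from B3LYP-D3(BJ)/def2-SVP to ωB97M-V/def2-TZVP//B3LYP-D3(BJ)/def2-SVP lowers the barrier, counted from the minimum at the reactant end of the path, by 3.2 kcal/mol.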